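`CC[C:6](=[O:4])/[CH:3]=[C:1](/C)[O:9][C:7](=O)c1ccc(Cl)cc1>>CC/[C:6]([O:4][C:7](=O)c1ccc(Cl)cc1)=[CH:3]/[C:1](C)=[O:9]`

`CC[C:6](=[O:4])/[CH:3]=[C:1](/C)[O:9][C:7](=O)CC(=O)OC>>CC/[C:6]([O:4][C:7](=O)CC(=O)OC)=[CH:3]/[C:1](C)=[O:9]`

As drawn, from left to right, either reaction is a 1,5-shift of an acyl group between the two oxygens of an enol ester of a 1,3-dicarbonyl compound.

The skeleton around the reacting atoms is the same in both. An ethyl group sits on C6, which carries the ketone oxygen O4 and is joined to C3. C3 bears one hydrogen and is double-bonded to C1. C1 carries a methyl group and the enol oxygen O9, and O9 is bonded to the acyl carbon C7, which has its own carbonyl oxygen.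

The bond changes are shared as well. O4-C7 forms and O9-C7 breaks, which passes the acyl group from O9 to O4. In the same step C6-C3 rises to a double bond, C1-O9 rises to a double bond, O4-C6 drops to a single bond and C3-C1 drops to a single bond.

One group is changed, and it stands on C7. In the 4-chlorophenyl member, C7 is bonded to a benzene ring with chlorine para to that link. In the (methoxycarbonyl)methyl member, C7 is bonded to a methylene carbon that carries a methyl ester group. Either group sits directly on the atom that gains one bond and loses another, and its own link to C7 stays in place.

Each product is again an enol ester, now on the other oxygen: O4 is the enol oxygen on C6, with C7 and its group attached, and O9 is the ketone oxygen on C1.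

Every barrier below is computed at B3LYP-D3(BJ)/def2-SVP in the gas phase; one set of geometries, from B3LYP-D3(BJ)/def2-SVP, serves both kinds of energy, and the harmonic frequencies come from there too; gaps of 1.0 kcal/mol or less are left uncalled; the zero of both barriers is the reactant at its lowest located minimum; a zero-point-corrected energy holds the electronic energy and the zero-point energy of the harmonic vibrations.

In electronic energy the calculation gives 15.4 kcal/mol for the 4-chlorophenyl member and 12.3 kcal/mol for the (methoxycarbonyl)methyl member; between the two lies a gap of 3.1 kcal/mol, the (methoxycarbonyl)methyl member being the lower.

The 4-chlorophenyl member comes to a barrier of 14.7 kcal/mol in the zero-point-corrected energy, the (methoxycarbonyl)methyl member to one of 11.9 kcal/mol; between the two lies a gap of 2.8 kcal/mol, the (methoxycarbonyl)methyl member being the lower.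

The barriers move by -0.7 kcal/mol for the 4-chlorophenyl member and by -0.4 kcal/mol for the (methoxycarbonyl)methyl member between electronic energy and the zero-point-corrected energy: the gap (the (methoxycarbonyl)methyl member's barrier less the 4-chlorophenyl member's) goes from -3.1 kcal/mol to -2.8 kcal/mol and so moves by 0.3 kcal/mol.

Over 311 counted pairs, made of 235 reactions of this class, a barrier's move has a median size of 0.6 kcal/mol, a gap's move one of 0.2 kcal/mol, and eight of ten gaps move by no more than 0.3 kcal/mol; where the gap is called in electronic energy, in 175 pairs, the order holds in the zero-point-corrected energy in 168, turns in none and is too close to call in 7; this pair is one of those counted.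

Where a further pair of the class comes in, take the gap in electronic energy as the estimate of the gap in the zero-point-corrected energy, usually to within 0.3 kcal/mol; the barriers themselves move at least twice as far: 0.6 kcal/mol in the median against 0.2 kcal/mol; none of these numbers says how accurate the harmonic treatment is.

The gap of this pair moves by 0.3 kcal/mol, which lies within the 0.3 kcal/mol of eight in ten; and the order stands: the lower barrier is the (methoxycarbonyl)methyl member's in electronic energy and in the zero-point-corrected energy.

How often such an estimate holds was counted on some computed cases of the class; for further cases it may hold less often.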